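`[H]/N=[C:9](/N)[O:5]/[N:3]=[N:4]/[H]`

The bonds to be made and broken, C9-N3 and C9-O5, can be read off this drawing: `[H]/N=[C:9](/N)[O:5]/[N:3]=[N:4]/[H]>>[H]/N=[C:9](N)\[N+:3](=[N:4]/[H])[O-:5]`. What changes in this step is this: a carbon-nitrogen bond forms and a carbon-oxygen bond breaks; the class of this step holds steps that start from one molecule, taken from two public data sets and computed anew, that share one pattern of such changes with it. The sorting looks at the changing bonds and at which of them share an atom, at nothing beyond in the molecule; the members hold up to 10 non-hydrogen atoms. The reactant is an open-chain molecule of six non-hydrogen atoms, one carbon, one oxygen and four nitrogens, with no ring and no formal charge. C9 is the hub at one end: it carries an imine nitrogen with its one hydrogen, an amino group, and O5. O5 is the link in the chain, with C9 on one side and N3 on the other. N3 has no hydrogen, and its only neighbours are O5 and N4, to which it is doubly bonded. N4 ends the chain with a single hydrogen. In the step, C9-O5 breaks and C9-N3 forms, and these two bonds share C9. O5 and N3, the atoms at their far ends, are already bonded to each other in the reactant. At the saddle point, three of the four labelled atoms form a ring, and the other labelled atom lies outside it. New in the product is the direct link from C9 to N3. N3 now bears a formal plus charge and has three neighbours, C9, O5 and N4, while O5, bonded to N3 alone, bears a formal minus charge. Both barriers count from the minimum at the reactant end of the path, at B3LYP-D3(BJ)/def2-SVP in the gas phase, with geometries and harmonic frequencies of that level; in this class one molecule passes through the saddle point. The zero-point energy is the vibrational energy left at absolute zero; the saddle point's share less the starting point's is added to the electronic barrier. -2.1 kcal/mol: that is the correction of this step, whose barrier is 52.5 kcal/mol in electronic energy and 50.4 kcal/mol with zero-point energy. Over 111 counted steps of the class: a median correction of -1.9 kcal/mol, -2.2 kcal/mol to -1.4 kcal/mol for four in five; this step's correction lies inside that range. For a further step of the class: its electronic barrier less 1.9 kcal/mol, margin 0.5 kcal/mol: enough in at least four of five counted steps. The rule's answer for this step is 50.6 kcal/mol, the calculated barrier 50.4 kcal/mol; they part by 0.2 kcal/mol: inside the margin.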